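`COC[C:9]1([C:5](=O)[N:3]=[N+:1]=[N-:2])CC1>>COC[C:9]1([N:3]=[C:5]=O)CC1.[N:1]#[N:2]`

`O=[C:5]([N:3]=[N+:1]=[N-:2])[C:9]1(c2ccoc2)CC1>>[N:2]#[N:1].O=[C:5]=[N:3][C:9]1(c2ccoc2)CC1`

As drawn, from left to right, either reaction is a Curtius rearrangement.

The two reactants differ at one position: C9 carries a methoxymethyl group in the methoxymethyl member and a 3-furyl group in the 3-furyl member. In the methoxymethyl member, that group is a methylene carbon bound to C9 and to the oxygen of a methoxy group; in the 3-furyl member, it is a furan ring joined to C9 through a ring carbon that has no bond to the ring oxygen. Each reactant is an acyl azide built on a cyclopropane ring. C9 is a ring carbon and also bears the carbonyl carbon C5. C5 holds the carbonyl oxygen and N3, the end of the azide chain N3, N1, N2. The same bonds change in both reactions. C9-C5 breaks and C9-N3 forms, which moves C9 from carbon to nitrogen. N3-N1 breaks, and N1 and N2 depart as dinitrogen, joined by a triple bond. C5-N3 rises to a double bond. The varied group therefore sits directly on C9, an atom that loses one bond and gains another. The products of each member are dinitrogen and a cyclopropyl isocyanate, in which N3 stands on C9 and C5 lies between N3 and the oxygen.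

Both levels use one set of geometries, optimised at B3LYP-D3(BJ)/def2-SVP; the kind of energy and the medium stay the same throughout: electronic energy, in the gas phase; both members' barriers are counted from the reactant at its lowest located minimum; gaps of 1.0 kcal/mol or less are left uncalled. The barriers at B3LYP-D3(BJ)/def2-SVP are 41.2 kcal/mol for the methoxymethyl member and 38.6 kcal/mol for the 3-furyl member; between the two lies a gap of 2.6 kcal/mol, the 3-furyl member being the lower. At B3LYP-D3(BJ)/def2-TZVP the barrier is 34.8 kcal/mol for the methoxymethyl member and 32.6 kcal/mol for the 3-furyl member: the 3-furyl member has the lower barrier, by 2.2 kcal/mol. The methoxymethyl member's barrier moves by -6.4 kcal/mol from B3LYP-D3(BJ)/def2-SVP to B3LYP-D3(BJ)/def2-TZVP, the 3-furyl member's by -6.0 kcal/mol; with its sign, as the 3-furyl member's barrier less the methoxymethyl member's, the gap reads -2.6 kcal/mol and then -2.2 kcal/mol: a move of 0.4 kcal/mol. For the 238 pairs counted in this class, which 183 reactions make up, a barrier's move has a median size of 5.8 kcal/mol, a gap's move one of 0.2 kcal/mol, and eight of ten gaps move by no more than 0.6 kcal/mol; where the gap is called at B3LYP-D3(BJ)/def2-SVP, in 100 pairs, the order holds at B3LYP-D3(BJ)/def2-TZVP in 85, turns in none and is too close to call in 15; the class's count takes in this pair too. Where a further pair of the class comes in, the gap at B3LYP-D3(BJ)/def2-SVP carries over to B3LYP-D3(BJ)/def2-TZVP as it is, within 0.6 kcal/mol in eight cases of ten; a single barrier is another matter: its median move, 5.8 kcal/mol, is at least twice the gap's, 0.2 kcal/mol; these numbers are on the change of level alone, not on how true either level is. This pair's own move of the gap, 0.4 kcal/mol, lies within the 0.6 kcal/mol that covers eight cases of ten; the order of the two holds, with the 3-furyl member the lower at B3LYP-D3(BJ)/def2-SVP as at B3LYP-D3(BJ)/def2-TZVP.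

How often such an estimate holds was counted on some computed cases of the class; for further cases it may hold less often.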